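`F[C:9]([O:4][CH2:1][C:5]#[CH:2])=[CH2:3]`

Fluorine and O4 both sit on C9 of `F[C:9]([O:4][CH2:1][C:5]#[CH:2])=[CH2:3]`, and C9 is double-bonded to the methylene carbon C3. On its other side, O4 carries the methylene carbon C1, which is attached to the alkyne carbon C5; the alkyne ends in C2, a carbon with one hydrogen. The product side shows `F[C:9](=[O:4])[CH2:3][CH:2]=[C:5]=[CH2:1]`, an acyl fluoride: C9 bears fluorine and the carbonyl oxygen O4, and its methylene neighbour C3 is attached to the allene carbon C2. The step drawn here, read from left to right, is a propargyl Claisen-type [3,3]-sigmatropic rearrangement to an allene. The new bond on the product side is C3-C2, joining the methylene carbon of the reactant's double bond to the alkyne terminus. The bond that is gone is O4-C1. C9-O4 rises to a double bond, and C3-C9 drops to a single bond. C1-C5 rises to a double bond, and C5-C2, drawn triple in the reactant, is drawn double in the product, with C5 as the central allene carbon and C1 as a terminal methylene. Both levels are run on one set of geometries, from B3LYP-D3(BJ)/def2-SVP; a reaction energy is the difference between the reactant and the product, each at its lowest located minimum; all energies are electronic energies in the gas phase. From M06-2X/def2-TZVP to ωB97M-V/def2-TZVP this step's reaction energy goes from -34.8 kcal/mol to -38.1 kcal/mol, a shift of -3.3 kcal/mol. Over 197 counted steps of this class, the same change of level shifts the reaction energy by -3.1 kcal/mol in the median, by -3.8 kcal/mol to -2.7 kcal/mol in eight of ten; among those counted, this step lies inside that span. Given a further step of the class, the estimate of the reaction energy at ωB97M-V/def2-TZVP is the value at M06-2X/def2-TZVP less 3.1 kcal/mol, with a margin of 0.7 kcal/mol, as far as that span reaches from the median; the margin is on the shift between the two levels alone, not on how accurate either level is. On this step: -34.8 kcal/mol less 3.1 kcal/mol gives -37.9 kcal/mol; the calculation at ωB97M-V/def2-TZVP has -38.1 kcal/mol; 0.2 kcal/mol apart, inside the margin.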